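Which bonds have to be made and broken in `CS[C:7](=[S:2])[O:5][C@H:3](C(F)(F)F)[CH2:6][N+](=O)[O-]>>CS[C:7]([SH:2])=[O:5].O=[N+]([O-])/[CH:6]=[CH:3]/C(F)(F)F`? H6 leaves C6 and ends on S2, so H6-C6 breaks and H6-S2 forms, and C3-O5 breaks in the same step. In the drawn structures C6-C3 gains double-bond character, O5-C7 rises to a double bond and C7-S2 drops to a single bond. The trifluoromethyl group on C3 and the nitro group on C6 stay where they are, and they end up on the two carbons of the new alkene. One molecule stands left of the arrow, two stand right of it.

As drawn, from left to right, this step is a Chugaev elimination.

What has to be known before any energy is worth quoting? Where the geometries come from. The saddle point, at which the reacting atoms H6, S2, C7, O5, C3 and C6 form a ring of six atoms, was found at B3LYP-D3(BJ)/def2-SVP, and the minima on both sides were optimised at that level too. Every other level is a single point on those geometries.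

That leaves questions open. What does going to M06-2X/6-311+G(d,p) do to the barrier? What does going to ωB97X-D/6-311+G(d,p) do to it? And how high is the barrier at each level? Any number needs its convention stated. Unless something else is named, barriers are counted from the reactant at its lowest located minimum and given in electronic energy, in the gas phase, at B3LYP-D3(BJ)/def2-SVP.

For the first of the two single-point levels, going from B3LYP-D3(BJ)/def2-SVP to M06-2X/6-311+G(d,p)//B3LYP-D3(BJ)/def2-SVP, in electronic energy in the gas phase, raises the barrier, counted from the reactant at its lowest located minimum, by 5.9 kcal/mol. The other single-point level has to be asked the same thing, and going from B3LYP-D3(BJ)/def2-SVP to ωB97X-D/6-311+G(d,p)//B3LYP-D3(BJ)/def2-SVP, in electronic energy in the gas phase, raises the barrier, counted from the reactant at its lowest located minimum, by 2.9 kcal/mol.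

A shift is only a difference, and a sceptic still wants to see what it is a difference of. What stands at the level of the geometries? The calculation gives a 37.3 kcal/mol barrier in electronic energy above the reactant at its lowest located minimum at B3LYP-D3(BJ)/def2-SVP in the gas phase. The next single point brings a 43.2 kcal/mol barrier in electronic energy above the reactant at its lowest located minimum at M06-2X/6-311+G(d,p)//B3LYP-D3(BJ)/def2-SVP in the gas phase. The remaining single point yields a 40.2 kcal/mol barrier in electronic energy above the reactant at its lowest located minimum at ωB97X-D/6-311+G(d,p)//B3LYP-D3(BJ)/def2-SVP in the gas phase.

Now leave the saddle point aside and ask about the two ends alone: what lies between the reactant and the two products once they are apart? The calculation arrives at a reaction energy of 15.6 kcal/mol in electronic energy between the separate, relaxed molecules of the two sides at B3LYP-D3(BJ)/def2-SVP in the gas phase. Then comes a reaction energy of 16.0 kcal/mol in electronic energy between the separate, relaxed molecules of the two sides at M06-2X/6-311+G(d,p)//B3LYP-D3(BJ)/def2-SVP in the gas phase. Last comes a reaction energy of 11.8 kcal/mol in electronic energy between the separate, relaxed molecules of the two sides at ωB97X-D/6-311+G(d,p)//B3LYP-D3(BJ)/def2-SVP in the gas phase.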